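Start with what sits at the reacting atoms in `[cH:7]1[cH:10][n:9][n:1][cH:11][n:8]1.C[C:5]([N+](=O)[O-])=[CH2:4]>>C[C@@:5]1([N+](=O)[O-])[C@@H:10]2[CH:7]=[N:8][C@@H:11]([N:1]=[N:9]2)[CH2:4]1`. The step drawn here, read from left to right, is a Diels-Alder reaction of an azine with an alkene. The azine, `c1cnncn1`, is a six-membered ring of three carbons and three nitrogens. The alkene, `C=C(C)[N+](=O)[O-]`, is a chain of three carbons with a nitro group on the middle one.

On the alkene, C5 carries the nitro group and a methyl group, while C4 is a methylene end with two hydrogens and no other group. On the azine, the two reacting carbons are C10 and C11, and each carries one hydrogen and no substituent. C10 has N9 on one side and C7 on the other, and C7 carries a hydrogen and is bonded to N8. C11 stands between two nitrogens, N1 and N8. N9 and N1 are bonded to each other, which gives the ring a pair of neighbouring nitrogens, with N8 as the third nitrogen apart from that pair. The end of the alkene with the nitro and methyl groups goes to the ring carbon with one nitrogen neighbour, and the methylene end goes to the ring carbon with two nitrogen neighbours.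

Two bonds form. C10-C5 closes between the ring carbon and the carbon bearing the nitro group, and C11-C4 closes between the methylene end and the carbon flanked by N1 and N8. No link between two atoms is lost in this step; the other changes are changes of bond order. C5-C4 drops to a single bond. In the azine ring, C10-N9, N1-C11, C7-C10 and C11-N8 each drop to a single bond, whereas N9-N1 and C7-N8 each rise to a double bond.

The product is `C[C@:5]1([N+](=O)[O-])[CH2:4][C@H:11]2[N:8]=[CH:7][C@@H:10]1[N:9]=[N:1]2`. In it, C10 and C11 are joined by three links of two atoms each: C5-C4, C7-N8 and N9-N1. C5 still carries the nitro group and the methyl group and is now bonded to C10 as well as C4. C10 and C11 each keep their hydrogen.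

At B3LYP-D3(BJ)/def2-SVP in the gas phase: electronic energies, counted from the complex of the two partners; a bond's progress is the share made of its change in Wiberg bond order between the path's two ends. The step has a barrier of 24.5 kcal/mol and a reaction energy of -6.2 kcal/mol. The saddle point has C10-C5 at 2.22 Å (bond order 0.34) and C11-C4 at 2.03 Å (bond order 0.45). There the two forming bonds have come 42% of their way on the mean; in its class, 422 steps computed alike, the median is 42% and eight of ten lie between 39% and 45%: this step lies inside that span. Of these steps the half with a reaction energy of -5.7 kcal/mol or under has its saddle points at a median of 41%, the other half at 44%: in this class the bonds have come less far at the saddle points of the more downhill steps; this step is of the more downhill half. From class to class: of the 167 classes computed alike, the third whose median reaction energies are the most downhill (-107.9 kcal/mol to -35.0 kcal/mol) has its classes' saddle points at a median of 26%, the middle third 39%, the third at the uphill end (-7.8 kcal/mol to +38.4 kcal/mol) 51%; this step's class, at -5.7 kcal/mol, is of the last third; for related steps textbooks know this direction, the more downhill the earlier the saddle point, as the Hammond postulate. A next step of this step's class has 3 points to allow for around the class's median: eight of ten or more of its steps keep within that; less far the more downhill that next step is. For steps of this kind the more reliable ωB97M-V/def2-TZVP puts the reaction energy about 6 kcal/mol lower than B3LYP-D3(BJ)/def2-SVP does, which would make it about -12 kcal/mol for this step. At ωB97M-V/def2-TZVP the median reaction energy for this step's class would be about -12 kcal/mol in place of -5.7 kcal/mol.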